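The forecaster could see the drawn structures and the bonds that change, and it could not see a computed number of any kind. The reaction on the page is `CC(C)[S@:5](=[O:7])[S:2][CH2:4]c1ccc(C(F)(F)F)cc1>>CC(C)[S:5][OH:7].FC(F)(F)c1ccc([CH:4]=[S:2])cc1`. As drawn, from left to right, this step is a syn elimination of a thiosulfinate over five centres, giving a thiocarbonyl compound and a sulfenic acid.

Read it the way a chemist reads any drawing before going near the bench. S5 carries the isopropyl group and the oxygen O7, and it is tied through S2 to the benzylic carbon C4. That carbon bears H4 and an aromatic ring with a trifluoromethyl group in the para position. On the right-hand side of the arrow the two fragments stand as separate molecules. H4-O7 forms, while H4-C4 breaks and S2-S5 breaks. C4-S2 rises to a double bond and S5-O7 drops to a single bond. The atoms H4, C4, S2, S5 and O7 are the reacting atoms, and at the transition state they form a ring of five.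

From that drawing the forecaster reasoned toward four things: a barrier, a length for H4-O7, a length for S2-S5 and the look of the transition state. The forecaster pictured O7 reaching over to pluck H4 as the sulfur-sulfur bond let go. It reasoned that the aromatic ring on C4 would spread out the character developing at that carbon. The forecaster judged the sulfur-sulfur bond to be weaker and longer than the carbon-sulfur bond of an ordinary sulfoxide, and it expected that weakness to ease the barrier somewhat. The forecaster thought neither product particularly stable, so it expected a step that would not run strongly downhill. That should place the transition state near the middle of the path, a central one. The forecaster expected H4-O7 at a partly made length, and it expected S2-S5 to be stretched from its normal bonded value. The forecaster concluded with one figure for the barrier and one for each of those two lengths.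

Now the calculation, and the thing anyone running a reaction asks about to begin with: how hard is the step? What follows is electronic energy at ωB97M-V/def2-TZVP on geometries from B3LYP-D3(BJ)/def2-SVP in the gas phase, with each barrier counted from the reactant at its lowest located minimum, wherever nothing else is named. The climb comes out as a barrier of 26.0 kcal/mol at ωB97M-V/def2-TZVP//B3LYP-D3(BJ)/def2-SVP in the gas phase, in electronic energy, above the reactant at its lowest located minimum. The blind forecast of 29.0 kcal/mol for the barrier in electronic energy above the reactant at its lowest located minimum at ωB97M-V/def2-TZVP//B3LYP-D3(BJ)/def2-SVP in the gas phase came out 3.0 kcal/mol too high. Across the whole step the calculation has a reaction energy of 21.4 kcal/mol at ωB97M-V/def2-TZVP//B3LYP-D3(BJ)/def2-SVP in the gas phase, in electronic energy, between the separate, relaxed molecules of the two sides.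

The next question is how the atoms stand at the top of the climb, starting with the bond that has to go. The optimised path has S2-S5 measuring 2.25 Å at the reactant end of the path, and then S2-S5 measuring 2.54 Å at the transition state. The forecast of 2.60 Å for S2-S5 came out 0.06 Å too long, which counts as a hit. On the carbon side of the moving hydrogen there is H4-C4 measuring 1.10 Å at the reactant end of the path, and then H4-C4 measuring 1.38 Å at the transition state. The oxygen side shows H4-O7 measuring 1.22 Å. The forecast of 1.32 Å for H4-O7 came out 0.10 Å too long, which counts as a hit. The finished sulfenic acid has H4-O7 measuring 0.98 Å at the product end of the path. The ring of reacting atoms at the saddle point has an angle H4-C4-S2-S5 of -3° at the transition state.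

What do the atoms do with their charge on the way up? Charges are IAO charges and bond orders are Wiberg bond orders in the IAO basis, at B3LYP-D3(BJ)/def2-SVP. The moving hydrogen carries 0.17 e on H4 at the reactant end of the path, and then 0.25 e on H4 at the transition state. The oxygen has -0.80 e on O7 at the reactant end of the path, and then -0.64 e on O7 at the transition state. Its sulfur partner has 0.92 e on S5 at the reactant end of the path, and then 0.68 e on S5 at the transition state.

That leaves the shape of the path and how far each bond has come. The path runs in one stage, and along the path H4-C4 and H4-O7 change together. The saddle point has H4-O7 with a bond order of 0.45 at the transition state, H4-C4 with a bond order of 0.42 and S2-S5 with a bond order of 0.46. The bond order of H4-C4 at the transition state, 0.42, and that of S2-S5, 0.46, are about the same. The two bonds that stay in place have C4-S2 with a bond order of 1.30 at the transition state and S5-O7 with a bond order of 1.11. H4-O7 has covered 54% of the way to its product bond order, and H4-C4 has covered 56% of the way to its product bond order. At the transition state, H4-C4 and H4-O7 are about equally far along. S2-S5 has covered 46% of the way to its product bond order at the transition state. The three forming and breaking bonds have made 52% of their change in bond order on average. The blind forecast that the transition state would be central holds: this is a central transition state.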